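Let us put the reaction on the board: `Cl[C:5]([CH:3]=[C:6]=[O:9])=[O:2].Cl[C:10]#[CH:8]>>Cl[c:5]1[cH:3][c:6](=[O:9])[cH:8][c:10](Cl)[o:2]1`. We read the left side from the oxygen: O2 is the carbonyl oxygen on C5, C5 is bonded to C3, and C3 to the ketene carbon C6, which carries O9. C5 also carries a chlorine. In the alkyne `[CH:8]#[C:10]Cl`, C10 carries another chlorine and C8 a hydrogen. Two bonds form, O2-C10 and C6-C8. Our second reaction starts from `[O:9]=[C:6]=[CH:3][C:5](=[O:2])c1ccccc1`, with a phenyl group on C5 in place of that chlorine, and with the same alkyne. C5 is an end of neither new bond, but it stands next to O2, with C3 between it and C6.

From these structures the forecaster reasoned that attack of the alkyne on the ketene carbon C6 would decide the barrier. It thought that a chloro group on C5 would pull the conjugated array down in energy and would make C6 a better electrophile. The forecaster thought that a phenyl group on C5 would donate into the carbonyl and would soften C6. The forecaster concluded that the chloro member would have the lower barrier, and it guessed a size for the gap.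

Unless something else is named, an energy here is an electronic energy at ωB97M-V/def2-TZVP on geometries from B3LYP-D3(BJ)/def2-SVP in the gas phase, and a barrier is counted from the separated molecules. On the two barriers, the blind forecast that the chloro member would have the lower barrier does not hold: the barrier in electronic energy above the separated molecules at ωB97M-V/def2-TZVP//B3LYP-D3(BJ)/def2-SVP in the gas phase for the phenyl member, 22.8 kcal/mol, is lower than that for the chloro member, 24.0 kcal/mol. The blind forecast of 3.0 kcal/mol for the gap by which the chloro member would lie below the other, both barriers taken in electronic energy above the separated molecules at ωB97M-V/def2-TZVP//B3LYP-D3(BJ)/def2-SVP in the gas phase, came out 4.2 kcal/mol too large. Going from the chloro member to the phenyl member, the barrier in electronic energy above the separated molecules at ωB97M-V/def2-TZVP//B3LYP-D3(BJ)/def2-SVP in the gas phase of the phenyl member lies 1.2 kcal/mol below that of the chloro member. We can also set down that the barrier in electronic energy above the separated molecules at B3LYP-D3(BJ)/def2-SVP in the gas phase for the phenyl member, 15.0 kcal/mol, is lower than that for the chloro member, 16.2 kcal/mol.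

Now we look at each transition state, one bond at a time. The charges are IAO charges and the bond orders are of Wiberg's kind, in the IAO basis, at B3LYP-D3(BJ)/def2-SVP. The change sits on C5, and O2 is bonded to C5. We start with O2-C10. O2-C10 at the transition state of the chloro member, 2.44 Å, is longer than that bond at the transition state of the phenyl member, 2.27 Å. At the oxygen end, the charge on O2 at the transition state of the phenyl member, -0.46 e, is more negative than that at the transition state of the chloro member, -0.42 e.

Now we turn to the other new bond, C6-C8. C6-C8 at the transition state of the chloro member, 1.85 Å, is shorter than that bond at the transition state of the phenyl member, 2.06 Å. Its two ends carry charges as well: the charge on C6 at the transition state of the chloro member, 0.40 e, is more negative than that at the transition state of the phenyl member, 0.43 e, and the charge on C8 at the transition state of the chloro member, -0.23 e, is more positive than that at the transition state of the phenyl member, -0.27 e.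

Each member also lets us set its two new bonds against each other. At the transition state of the chloro member, O2-C10 is less advanced than C6-C8, and at the transition state of the phenyl member, O2-C10 is less advanced than C6-C8. Where on the path do these saddle points sit? The transition state is early in both members. And where does the step end? The reaction energy in electronic energy between the separate, relaxed molecules of the two sides at ωB97M-V/def2-TZVP//B3LYP-D3(BJ)/def2-SVP in the gas phase for the phenyl member, -61.9 kcal/mol, is lower than that for the chloro member, -51.1 kcal/mol.

Does the barrier go along with the C6-C8 distance at the transition state?

In this pair the lower barrier in electronic energy above the separated molecules at ωB97M-V/def2-TZVP//B3LYP-D3(BJ)/def2-SVP in the gas phase goes with the longer C6-C8 distance at the transition state.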